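Student: How high is the barrier for this ring closure, and how close can someone get who has only the structures to work from?

Tutor: Let us begin with what the forecaster could see. It could see the drawn molecules and the bonds that change, and it could see no number of the calculation. The reaction as drawn is `C[C:3]#[N+:5][CH2-:9].C[C:6](C)=[CH:8]C(F)(F)F>>C[C:3]1=[N:5][CH2:9][C@H:8](C(F)(F)F)[C:6]1(C)C`. As drawn, from left to right, this step is a 1,3-dipolar cycloaddition of a nitrile ylide to an alkene. Partner A is `[CH2-:9][N+:5]#[C:3]C`, which bears C3, N5 and C9, and partner B is `C[C:6](C)=[CH:8]C(F)(F)F`, which bears C6 and C8.

Read the structures slowly, atom by atom. In partner A, C3 carries a methyl group and is tied to N5 by a triple bond as drawn. N5 bears a formal positive charge and is joined to C9, a methylene end with a formal negative charge. In partner B, C6 carries two methyl groups and is joined by a double bond to C8, which carries one hydrogen and the trifluoromethyl group. Two bonds form, C3-C6 and C9-C8, and C6-C8 drops to a single bond. The product is a five-membered ring that holds a carbon-nitrogen double bond.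

Now follow the forecast. The forecaster reasoned that the carbanion end C9 would attack the alkene, and that the alkene with its trifluoromethyl group would be a good acceptor. It thought that this pairing should keep the barrier down. The trisubstituted alkene and the dimethyl carbon C6 were expected to push the barrier back up. C9-C8 was expected to be the advanced bond at the transition state, since attack at C8 should be easy. C3-C6 was expected to trail and stay long, since it should have to form at the dimethyl carbon. The forecaster concluded that the favourable pairing and an exothermic ring closure should place the transition state early.

Now let us leave the forecast and open the calculation. The step passes through a saddle point with a single imaginary frequency of 288i cm-1, and along the path the bonds change in one stage. Before any height can be stated, we need to fix what a height means here. Unless something else is named, barriers are counted from the complex of the two partners and given in electronic energy, in the gas phase, at ωB97M-V/def2-TZVP//B3LYP-D3(BJ)/def2-SVP. The climb comes out as a 9.0 kcal/mol barrier above the complex of the two partners, in electronic energy at ωB97M-V/def2-TZVP//B3LYP-D3(BJ)/def2-SVP in the gas phase. The blind forecast of 12.0 kcal/mol for the barrier in electronic energy above the complex of the two partners at ωB97M-V/def2-TZVP//B3LYP-D3(BJ)/def2-SVP in the gas phase proved 3.0 kcal/mol too high.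

What is that climb made of? Splitting the saddle point into its two partners gives one distortion term for each of them. The electronic distortion energy of partner B at B3LYP-D3(BJ)/def2-SVP in the gas phase, 6.4 kcal/mol, is smaller than that of partner A, 8.9 kcal/mol. The remaining term is an electronic interaction energy of -14.9 kcal/mol between the two distorted partners at the transition state at B3LYP-D3(BJ)/def2-SVP in the gas phase. Beyond the saddle point the path runs on to the ring, with a -72.5 kcal/mol reaction energy between the minima at the two ends of the path, in electronic energy at ωB97M-V/def2-TZVP//B3LYP-D3(BJ)/def2-SVP in the gas phase.

Turn next to the geometry of the saddle point, one new bond at a time. The optimised structure has C3-C6 measuring 2.36 Å at the transition state. The forecast of 2.50 Å for C3-C6 proved 0.14 Å too long, which counts as a hit. The other new bond appears as C9-C8 measuring 2.61 Å. The forecast of 2.15 Å for C9-C8 proved 0.46 Å too short. By these lengths, the guess that C9-C8 would be the advanced bond and C3-C6 would trail did not hold. The ring closes with C3-C6 measuring 1.54 Å at the product end of the path and C9-C8 measuring 1.55 Å.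

Lengths are one measure, and electrons give another. By bond order is meant the Wiberg bond order in the IAO basis, by charge the IAO charge, at B3LYP-D3(BJ)/def2-SVP. For the new bonds, the bond order of C3-C6 at the transition state, 0.24, and that of C9-C8, 0.19, are about the same. Among the bonds already present, the calculation has C6-C8 with a bond order of 1.59 at the transition state and C9-N5 with a bond order of 1.48. The partners also exchange charge on the way up. Partner A has given up 0.17 e of charge at the transition state, and partner B has taken up 0.17 e of charge at the transition state.

How far have the new bonds come? C3-C6 has made 25% of its change in bond order at the transition state, and C9-C8 has made 20% of its change in bond order. The two forming bonds have made 22% of their change in bond order on average, with a synchronicity of 0.88 at the transition state. Where, then, does the transition state lie along the path? The blind forecast that the transition state would be early holds: the transition state is early.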